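`C=[C:4]=[O:1].O=[C:9]=[C:6](Cl)Cl`

Which groups sit at the reacting atoms? Two chlorine atoms sit on C6, and C6 is joined by a double bond to C9. C9 carries a terminal oxygen through a second double bond. In the other partner, C4 stands between O1 and a methylene end, with a double bond to each. C4 and C9 are therefore alike as drawn: each is a central carbon with two double bonds and no other substituent. O1 is a terminal oxygen with no further bond.

As drawn, the reaction is `C=[C:4]=[O:1].O=[C:9]=[C:6](Cl)Cl>>C=[C:4]1[O:1][C:9](=O)[C:6]1(Cl)Cl`.

Which bonds change? Two bonds form, C6-C4 and C9-O1. C6-C9 drops to a single bond, and C4-O1 drops to a single bond. No atom is lost and no hydrogen moves: the product holds every atom of both partners.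

What does the product look like? It holds a four-membered ring. Going round it, the members are C4, O1, C9 and C6, and the ring closes through C6-C4. Each partner gives the ring a pair of neighbouring atoms, and the pairs meet head to tail: the carbon with the two chlorine atoms meets C4, and O1 meets C9.

What stays outside the ring? The methylene end stays doubly bonded to C4, and the terminal oxygen stays doubly bonded to C9, as a carbonyl group. The oxygen in the ring is O1, from the partner with the methylene end. The two chlorine atoms stay on C6, which ends with four single bonds. C4 and C9 each end with one double bond and two single bonds.

How high is the saddle point between these structures?

No structure was relaxed in a solvent: each number there rests on single points at the gas-phase geometries and is set against the gas phase; energies are electronic, at B3LYP-D3(BJ)/def2-SVP, the barrier counted from the complex of the two partners; 0.5 kcal/mol or less counts as about the same. The calculation finds a barrier of 26.9 kcal/mol in the gas phase for this step.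

For acetonitrile, the conductor-like model lowers the barrier by 3.8 kcal/mol; SMD lowers it by 3.3 kcal/mol. For toluene, the conductor-like model lowers the barrier by 2.0 kcal/mol; SMD lowers it by 1.6 kcal/mol. Acetonitrile leaves the barrier 1.8 kcal/mol below where toluene leaves it, both in the conductor-like model.

Charges are IAO charges. The labelled atoms are C4 and O1 of the one partner and C6 and C9 of the other: C6-C4 and C9-O1 form, and C6-C9 and C4-O1 drop to single bonds. Signs aside, the labelled atoms bear about as much charge at the transition state as at the reactant end of the path. Take 100 steps computed alike whose labelled atoms bear about as much charge, signs aside, at the transition state: acetonitrile in the conductor-like model lowers the barrier in 48 of them, leaves it about the same in 35 and raises it in 17; this step is among the 48 with the lower barrier; in SMD acetonitrile lowers this step's barrier.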